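The forecaster could see two drawn structures, `Nc1[nH]ccc1O` and `NC1=C(O)C=[C-][NH2+]1`, the list of bonds that change, and the setting of the calculation. It could see no energy, no distance and no frequency. In labelled form the step is `Nc1c(O)c[cH:8][nH:4]1>>NC1=C(O)C=[C-:8][NH2+:4]1`.

What do the drawings alone say? A five-membered ring holds the nitrogen N4, which bears one hydrogen in the reactant, and next to it the carbon C8, which bears H8. An amino group sits on the ring carbon on the other side of N4, and a hydroxyl group on the carbon beyond that. C8-H8 breaks and N4-H8 forms. In the product N4 carries two hydrogens and a formal positive charge, and C8 carries a formal negative charge. C8, N4 and H8 make up a ring of three atoms at the transition state.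

How high should the climb be? The forecaster reasoned that a charge-separated product with nothing around it to steady the charges should lie high above the reactant. It expected the barrier to exceed that reaction energy, since the hydrogen would have to bridge two neighbouring atoms in a tight three-centre arrangement. The forecaster judged that the amino and hydroxyl groups would leave the step roughly unchanged.

What should the transition state look like? The forecaster reasoned that a saddle point leading to so costly a product should look like that product. It expected the hydrogen to be mostly handed over, with the distance to carbon greater than the distance to nitrogen.

Where does the hydrogen stand in the calculation? The calculation starts from a C8-H8 distance of 1.09 Å at the reactant end of the path and ends with an N4-H8 distance of 1.03 Å at the product end of the path. In between, the saddle point shows lengths of 1.18 Å for N4-H8 and 1.42 Å for C8-H8 at the transition state. It carries a single imaginary frequency of 1408i cm-1, and the path runs in one stage.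

How far have the bonds changed there? A word on the measures comes beforehand: bond orders are Wiberg bond orders in the IAO basis and charges are IAO charges, at B3LYP-D3(BJ)/def2-SVP. The calculation gives N4-H8 with a bond order of 0.52 at the transition state and C8-H8 with a bond order of 0.35. As a summary of both, on average the two forming and breaking bonds stand at 62% of their change in bond order. The ring bond between the two termini appears as C8-N4 with a bond order of 0.95.

Where does the charge go? The calculation gives C8 with a charge of -0.10 e at the reactant end of the path and C8 with a charge of -0.31 e at the transition state. For the migrating atom it gives H8 with a charge of 0.14 e at the reactant end of the path and H8 with a charge of 0.27 e at the transition state.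

What does the step cost? For the energies, barriers are counted from the minimum at the reactant end of the path; unless something else is named they are given in electronic energy, in the gas phase, at ωB97M-V/def2-TZVP//B3LYP-D3(BJ)/def2-SVP. The calculation puts the product side at a reaction energy of 69.4 kcal/mol in electronic energy between the minima at the two ends of the path at ωB97M-V/def2-TZVP//B3LYP-D3(BJ)/def2-SVP in the gas phase. Across the methods, the same saddle point gives a barrier in electronic energy above the minimum at the reactant end of the path in the gas phase of 87.5 kcal/mol at B3LYP-D3(BJ)/def2-SVP, 85.8 kcal/mol at M06-2X/def2-TZVP and 84.7 kcal/mol at ωB97M-V/def2-TZVP.

Now the guesses, one at a time. On the height of the climb: the blind forecast of 72.0 kcal/mol for the barrier in electronic energy above the minimum at the reactant end of the path at ωB97M-V/def2-TZVP//B3LYP-D3(BJ)/def2-SVP in the gas phase came out 12.7 kcal/mol too low. On the forming bond: the blind forecast of 1.27 Å for N4-H8 at the transition state came out 0.09 Å too long, which counts as a hit. On the breaking bond: the forecast of 1.38 Å for C8-H8 came out 0.04 Å too short, which counts as a hit. On the place of the saddle point along the path: the blind forecast that the transition state would be late holds: this is a late transition state.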